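`o1c(nc(n1)Cn1c2[c:1]([cH:7]c1C(=O)O)[c:8]([n:6]cc2)-[c:2]1[c:5]2c(ccc[cH:9]2)cc[cH:4]1)-c1ccccc1`

Begin with the rings. A pyrrole ring shares an edge with a pyridine ring, and this fused pair holds a naphthalene through a single bond from C8 to C2. The pyrrole ring also carries a carboxylic acid on the carbon beside its nitrogen, and that nitrogen carries a methylene link to an oxadiazole ring, which ends in a phenyl ring. Here is the whole molecule: `o1c(nc(n1)Cn1c2[c:1]([cH:7]c1C(=O)O)[c:8]([n:6]cc2)-[c:2]1[c:5]2c(ccc[cH:9]2)cc[cH:4]1)-c1ccccc1`

Everything you meet below comes from a single calculation, and you can follow it with the drawing in front of you. The origin of both geometries and energies is OrbMol v2 (a neural network potential). Now put your finger on C8-C2, where the pyridine ring meets the naphthalene, and leave the acid and the oxadiazole arm aside. The motion is a rotation about the bond that joins two aromatic rings, through the plane. Who stands beside this bond? C8 is bonded to C1 and N6, and C2 is bonded to C4 and C5. Around C8-C2, C5 belongs to a fused ring, C4 bears a hydrogen, C1 belongs to a fused ring and N6 is bare Now look one atom further out: H7 sits on the pyrrole carbon bonded to C1, and H9 sits on the naphthalene carbon bonded to C5.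

Which atoms have to pass each other? Going through the plane brings C1 past C4 and N6 past C5 How far do the rings stand out of line along the way? The twist of one ring against the other is about 55° in the starting form, 1° at the top of the barrier and about 55° in the final form At the top of the barrier the torsion angle C1-C8-C2-C5 comes to 179° And what meets on each edge? At the top of the barrier, where C1 meets C4, H7···H4 is down to 1.73 Å On the edge where N6 faces C5, the closest contact at the top of the barrier is N6···H9 at 2.07 Å Does the bond itself respond? At the top of the barrier C8-C2 is 1.50 Å; it is 1.49 Å in the starting form and 1.49 Å in the final form And the angle at C2? The angle C8-C2-C4 stays at 118° throughout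

The potential imitates ωB97M-V in def2-TZVPD. Now turn to the energies. Energies are gas-phase electronic energy, measured from the first minimum. What does the turn cost? The path takes a climb of 9.2 kcal/mol to the saddle point. One initial conformer stands behind the barrier. And where does it end? End minus start comes to 0.0 kcal/mol, and the two count as level Carry the naphthalene round the other way and the drawing offers you another passage. Only this passage was computed, not the one that brings C1 past C5.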